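`Clc1cccc([C@@H:5]2[CH:11]=[CH:1][CH2:8][CH:6]=[CH:4]2)c1`

A chlorophenyl group on C5 and a plain methylene at C8: that is what the drawing puts at the reacting atoms of `Clc1cccc([C@@H:5]2[CH:11]=[CH:1][CH2:8][CH:6]=[CH:4]2)c1>>Clc1cccc(-[c:5]2[cH:11][cH:1][cH:8][cH:6][cH:4]2)c1.[H][H]`. As drawn, from left to right, this step is a loss of dihydrogen from a cyclohexa-1,4-diene to an arene. The left side is the single molecule `Clc1cccc([CH:5]2[CH:11]=[CH:1][CH2:8][CH:6]=[CH:4]2)c1`, a six-membered carbon ring with the double bonds C11-C1 and C6-C4. C5 and C8 lie across the ring from each other, and one double bond stands on each path between them. C5 carries one hydrogen, H5, beside the aryl group, whose chlorine stands meta to the junction between the two rings. C8 carries H8 and one further hydrogen, and no other substituent. The right side has two molecules: the biaryl `Clc1cccc(-[c:5]2[cH:11][cH:1][cH:8][cH:6][cH:4]2)c1` and dihydrogen, `[H][H]`. H5-H8 forms, and it is the one new bond in the drawing, joining a hydrogen taken from C5 to a hydrogen taken from C8. H5-C5 breaks and C8-H8 breaks. In the ring, C5-C11, C5-C4, C1-C8 and C8-C6 gain double-bond character. On the right, all six ring bonds are arene bonds. C5 ends as an arene carbon bearing the aryl group, and C8 as an arene carbon bearing one hydrogen. Each reaction energy is the difference between the separate, relaxed molecules of the two sides: what the product side has, less what the reactant side has; throughout this class one molecule becomes two; everything here is at B3LYP-D3(BJ)/def2-SVP in the gas phase, the geometries and harmonic frequencies too; each species counts as an ideal gas at 1 atm, 298.15 K. This step's reaction energy: -5.1 kcal/mol in electronic energy, -18.4 kcal/mol in free energy; the correction is -13.3 kcal/mol. One molecule ends as two, so vibration has turned into free motion: the entropy term alone comes to -7.6 kcal/mol; beside the entropy term stands -5.7 kcal/mol of zero-point energy and thermal enthalpy. Over 8,144 computed steps of every class in which one molecule becomes two (up to 24 non-hydrogen atoms), the median correction is -15.1 kcal/mol, four in five from -17.1 kcal/mol to -13.3 kcal/mol; for a step whose class is not counted, that gives: electronic reaction energy less 15.1 kcal/mol, margin 2.0 kcal/mol. The margin is too narrow for some kinds of splitting, though, which take off about 18 kcal/mol. Among 117 counted steps of this class the median correction is -13.8 kcal/mol; -15.3 kcal/mol to -13.3 kcal/mol holds four in five; this step lies at the upper end of that range. The finer rule puts the reaction energy in free energy of a further step of the class at its electronic reaction energy less 13.8 kcal/mol, margin 1.5 kcal/mol (how far that range reaches from its median); neither margin says how accurate a reaction energy is at this level: each measures the spread of the correction. Worked on this step, the rule by the count of molecules gives -20.2 kcal/mol; computed: -18.4 kcal/mol; 1.8 kcal/mol apart, inside the count's margin of 2.0 kcal/mol. The class's rule, worked likewise: -5.1 kcal/mol less 13.8 kcal/mol gives -18.9 kcal/mol, 0.5 kcal/mol from the computed -18.4 kcal/mol, inside the class's margin of 1.5 kcal/mol; on this step the class's rule is the closer of the two.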